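Start with the drawn reaction, `CO[C:8](/[CH:2]=[N:3]/C)=[N+:7]=[N-:5]>>CO[c:8]1[cH:2][n:3](C)[n:5][n:7]1`, and read off what sits on the reacting atoms. What does C8 carry? It carries a methoxy group through its oxygen, and it is joined to C2 on one side and to the diazo unit on the other. C2 carries one hydrogen and stands in a double bond to N3. N3 carries a methyl group. The diazo unit is N7 and N5: N7 bears a formal positive charge, N5 a formal negative charge, and neither nitrogen carries a substituent. So you can trace an open chain of five heavy atoms, N3, C2, C8, N7, N5, with a methyl group at one end, a hydrogen and a methoxy group on its two carbons, and an unsubstituted nitrogen at the other end. On the right of the arrow you find a neutral five-membered ring that carries those same three groups.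

The step drawn here, read from left to right, is a ring closure of an alpha-diazoimine to a 1,2,3-triazole.

What has to change? Look at the two ends of the chain. N3 and N5 are unconnected on the left and bonded on the right: N3-N5 is the new bond, and it closes the ring. It is the one bond that forms. Which bond breaks? None does: the five chain atoms all keep their neighbours, and the remaining changes are changes of bond order. C2-C8, a single bond in the open form, gains double-bond character. N3-C2, a double bond in the open form, drops to a single bond, and so does C8-N7. N7-N5 stays in place as a ring bond, and the formal charges on N7 and N5 are gone from the drawn product. Where do the groups end up? The methyl group stays on N3, which has C2 and N5 as its ring neighbours. The hydrogen stays on C2, between N3 and C8. The methoxy group stays on C8, between C2 and N7. N5 and N7 stand side by side in the ring, each without a substituent, and that gives three ring nitrogens in a row: N3, N5, N7.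

A bond's progress is the share made of its change in Wiberg bond order from end to end of the path; the energies, electronic, in the gas phase, at B3LYP-D3(BJ)/def2-SVP, count from the minimum at the reactant end of the path. The step has a barrier of 6.0 kcal/mol and a reaction energy of -32.5 kcal/mol. The saddle point in numbers: N3-N5 2.39 Å (bond order 0.27). At the saddle point the forming bond has come 16% of its way; its class, 54 steps computed alike, has a median of 20%, with eight of ten from 16% to 23%: this step lies at the lower edge of that span, within a point of its end. Cut in two at their median reaction energy, -22.4 kcal/mol, these steps part so: the more downhill half has its saddle points at a median of 19%, the other half at 21%: in this class the bonds have come less far at the saddle points of the more downhill steps; this step is of the more downhill half. Beside two other classes computed alike, from the most downhill on, each with its median reaction energy and the median of how far the bonds have come at its saddle points: a 1,3-dipolar cycloaddition of a nitrile sulfide to an alkyne, 205 steps: -75.4 kcal/mol, 18%; this step's class, 54 steps: -22.4 kcal/mol, 20%; a loss of dihydrogen from a five-membered ring (a 1,4-elimination across the ring), 128 steps: +10.1 kcal/mol, 47%. A next step of this step's class has 4 points to allow for around the class's median: eight of ten or more of its steps keep within that; less far the more downhill that next step is.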